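Before trusting any barrier, look at what is drawn. In `[H]/N=C(\C)[NH:3][O:9][CH3:5]` the nitrogen N3 carries one hydrogen, the oxygen O9 and the carbon of an amidine unit, which itself bears a methyl group and an imine nitrogen with its own hydrogen. O9 sits between N3 and the methyl carbon C5, so C5 is two bonds away from N3. In the product `[H]/N=C(\C)[N@@H+:3]([O-:9])[CH3:5]` the methyl group stands on N3, which now has four substituents and a formal positive charge, while O9 is bonded to N3 alone and carries a formal negative charge. Two things must happen in the same step: C5-O9 breaks and C5-N3 forms. The bond between N3 and O9 is drawn single on both sides, and the amidine part is drawn unchanged.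

What has to be known next? How high is the saddle point for moving a methyl group from an oxygen to the neighbouring nitrogen? What does it cost to turn a neutral molecule into one with separated formal charges? And, the sceptic's real question, how far does each number depend on the level at which it is evaluated?

A convention is needed before any energy is quoted: barriers are counted from the minimum at the reactant end of the path; unless something else is named they are given in electronic energy, in the gas phase, at B3LYP-D3(BJ)/def2-SVP. The saddle point and the minima on both sides were optimised at that level, and every other level is a single point on those geometries.

For the height of the methyl shift, on the geometries optimised at B3LYP-D3(BJ)/def2-SVP, the saddle point's and those of the minima on both sides, the barrier in electronic energy above the minimum at the reactant end of the path in the gas phase comes to 77.2 kcal/mol at B3LYP-D3(BJ)/def2-SVP, 77.6 kcal/mol at B3LYP/def2-SVP, 78.5 kcal/mol at M06-2X/def2-TZVP and 76.2 kcal/mol at ωB97M-V/def2-TZVP.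

Now the energy between the two ends of the path, taken in the same order of levels. The geometry's own level gives a reaction energy of 20.7 kcal/mol in electronic energy between the minima at the two ends of the path at B3LYP-D3(BJ)/def2-SVP in the gas phase. With the next level the charge-separated product comes out with a reaction energy of 21.6 kcal/mol in electronic energy between the minima at the two ends of the path at B3LYP/def2-SVP//B3LYP-D3(BJ)/def2-SVP in the gas phase. The third evaluation yields a reaction energy of 17.3 kcal/mol in electronic energy between the minima at the two ends of the path at M06-2X/def2-TZVP//B3LYP-D3(BJ)/def2-SVP in the gas phase. The fourth yields a reaction energy of 16.8 kcal/mol in electronic energy between the minima at the two ends of the path at ωB97M-V/def2-TZVP//B3LYP-D3(BJ)/def2-SVP in the gas phase.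

What remains is the size of each shift of the barrier against the geometry's own level. To begin, in electronic energy in the gas phase, the change from B3LYP-D3(BJ)/def2-SVP to B3LYP/def2-SVP//B3LYP-D3(BJ)/def2-SVP moves the barrier, counted from the minimum at the reactant end of the path, by 0.3 kcal/mol, which counts as about the same. Next, in electronic energy in the gas phase, the change from B3LYP-D3(BJ)/def2-SVP to M06-2X/def2-TZVP//B3LYP-D3(BJ)/def2-SVP raises the barrier, counted from the minimum at the reactant end of the path, by 1.3 kcal/mol. Finally, in electronic energy in the gas phase, the change from B3LYP-D3(BJ)/def2-SVP to ωB97M-V/def2-TZVP//B3LYP-D3(BJ)/def2-SVP lowers the barrier, counted from the minimum at the reactant end of the path, by 1.1 kcal/mol.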